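`C/[N:8]=[N+:3](\C)[N-:9]c1ccccc1.C[C:6]#[CH:5]>>C[N:8]1[N:3](C)[N:9](c2ccccc2)[CH:5]=[C:6]1C`

`CN(C)C(=O)[N-:9]/[N+:3](C)=[N:8]/C.C[C:6]#[CH:5]>>CN(C)C(=O)[N:9]1[N:3](C)[N:8](C)[C:6](C)=[CH:5]1`

The two reactions shown share their class: either one, taken from left to right as drawn, is a 1,3-dipolar cycloaddition of an azimine to an alkyne.

Both members start from the same alkyne and the same chain of three nitrogen atoms. In the phenyl member and in the dimethylcarbamoyl member alike, the left-hand side holds an azimine whose chain runs N8, N3, N9, with a double bond N8-N3, a positive formal charge on N3 and a negative one on N9. Beside it stands an alkyne whose triple bond C6-C5 carries a methyl group on C6 and a hydrogen on C5. N8 and N3 each bear a methyl group. The right-hand side of each reaction is one molecule, a five-membered ring of N8, N3, N9, C5 and C6 with no formal charges. This ring has two bonds that the left-hand side lacks, N8-C6 and N9-C5. N8-N3 drops to a single bond, and C6-C5 drops to a double bond; no link between two atoms is gone altogether. The one changed group is the substituent on N9: a phenyl ring, joined through a ring carbon, in the phenyl member, and a dimethylcarbamoyl group, joined through its carbonyl carbon, in the dimethylcarbamoyl member. On both sides of each reaction this group sits directly on N9, an atom of the new bond N9-C5. On the right-hand side N8 and C6, the atoms of the other new bond, each stand two bonds from N9.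

The four reaction energies are electronic energies, computed at B3LYP-D3(BJ)/def2-SVP; either member's reaction energy is a difference between the separate, relaxed molecules of the two sides: right-hand side less left-hand side; lower means further towards the negative; at 1.0 kcal/mol or less apart, two reaction energies are too close to call; in the solvent model no structure is relaxed again: reactants and products stand as optimised in the gas phase.

The phenyl member's reaction energy in the gas phase amounts to -65.6 kcal/mol, the dimethylcarbamoyl member's to -59.0 kcal/mol; the phenyl member's reaction energy is the lower of the two, by 6.6 kcal/mol.

The phenyl member has a reaction energy of -61.0 kcal/mol in a conductor-like polarizable continuum model of toluene, the dimethylcarbamoyl member one of -55.4 kcal/mol; the phenyl member's reaction energy is the lower of the two, by 5.6 kcal/mol.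

The difference, the dimethylcarbamoyl member's reaction energy less the phenyl member's, is what a formal exchange would cost or give: the dimethylcarbamoyl member's reaction forwards together with the phenyl member's backwards.

As the medium changes, the phenyl member's reaction energy shifts by +4.6 kcal/mol, the dimethylcarbamoyl member's by +3.6 kcal/mol; with its sign, the difference is +6.6 kcal/mol before and +5.6 kcal/mol after the change, 1.0 kcal/mol apart.

For this class the count runs over 570 pairs, which draw on 377 reactions: signs aside, the median is 3.7 kcal/mol for a reaction energy's shift and 0.8 kcal/mol for a difference's change, and 1.7 kcal/mol bounds the change in eight pairs out of ten; a lower member can be named in the gas phase in 447 pairs: in the conductor-like model of toluene the same member is lower in 423, the other in none, and the call is too close in 24; this pair was itself counted.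

On a further pair from this class, take the difference as it stands in the gas phase and use that value in the conductor-like model of toluene: eight pairs out of ten stay within 1.7 kcal/mol; in 423 of the 447 ranked pairs the lower member stays the same; for a single reaction energy the median shift is 3.7 kcal/mol, two times the difference's 0.8 kcal/mol or more; what is measured is the change of medium, not the error of the continuum model.

Held against that rule, this pair's difference changes by 1.0 kcal/mol, within the rule's 1.7 kcal/mol; in the gas phase as in the conductor-like model of toluene, the lower reaction energy belongs to the phenyl member.

How often such an estimate holds was counted on some computed cases of the class; for further cases it may hold less often.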